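I start with what is drawn. The reactant is `C/N=C(\O)C(=O)NO`, with labels `C/[N:3]=[C:2](\O)[C:5](=[O:8])[NH:1]O`. C5 is a carbonyl carbon. It carries O8 and the nitrogen N1, and N1 carries a hydrogen and a hydroxyl group. Next to C5 sits C2. C2 bears its own hydroxyl group and is doubly bonded to N3, which holds a methyl group. The product is `C[N:3]([NH:1]O)[C:2](O)=[C:5]=[O:8]`. I compare the two drawings. N1-N3 forms. N1-C5 breaks. C5-C2 rises to a double bond. C2-N3 drops to a single bond. The nitrogen group leaves the carbonyl carbon and ends on the methyl-bearing nitrogen. The reacting atoms N1, C5, C2 and N3 form a ring of four atoms at the transition state.

What would one expect from the structures alone? The forecaster reasoned that N3 has its own lone pair and should not welcome an incoming nitrogen. It reasoned that the double bond at C2 would have to slide away while N1 comes in. The forecaster concluded that the destroyed groups should be worth more than the created ones, so the transition state should be late. The forecaster pictured the old bond of N1 as the change that would go before the new one along the path. It thought the whole shift would run in one stage, with no intermediate. The forecaster judged that tight geometry, lone-pair repulsion and a costly product should make the climb a high one.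

Now I follow the path. I fix the conventions before any number: the level is B3LYP-D3(BJ)/def2-SVP in the gas phase and the energies are given in electronic energy, unless something else is named; a barrier is counted from the minimum at the reactant end of the path. I also fix the bond language: by bond order is meant the Wiberg bond order in the IAO basis, by charge the IAO charge.

I go to the top of the path and look at the two bonds of N1. In the calculation, at 48% of the stretch of the path in which the bonds change the electronic energy at B3LYP-D3(BJ)/def2-SVP in the gas phase is 98.3 kcal/mol above the minimum at the reactant end of the path, with N1-N3 at 1.76 Å (bond order 0.66), N1-C5 at 1.56 Å (0.77). Where is the saddle? The transition state lies at 48% of the stretch of the path in which the bonds change. On the position of that saddle, the blind forecast that the transition state would be late does not hold: judged by how far the bond changes have come, the transition state is central.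

How high is the climb? The path's own answer is a 98.3 kcal/mol barrier in electronic energy above the minimum at the reactant end of the path at B3LYP-D3(BJ)/def2-SVP in the gas phase. A single-point energy on the same geometries yields a 99.6 kcal/mol barrier in electronic energy above the minimum at the reactant end of the path at ωB97M-V/def2-TZVP//B3LYP-D3(BJ)/def2-SVP in the gas phase. Set against the height, the blind forecast of 48.0 kcal/mol for the barrier in electronic energy above the minimum at the reactant end of the path at B3LYP-D3(BJ)/def2-SVP in the gas phase was 50.3 kcal/mol too low.

Next I ask about the sequence of the two bonds at N1. For the new bond, N1-N3 reaches half of its change at 45% of the stretch of the path in which the bonds change. For the old bond, N1-C5 reaches half of its change at 54% of that stretch. The blind forecast that N1-C5 would change before N1-N3 along the path has the numbers leaning against it: they put N1-N3 ahead, though not by enough on every measure for a firm call.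

Does the path pause anywhere between the two ends? The forecast that the path would run in one stage holds: along the path the bonds change in one stage.

What remains is the product end. There I look again at the distance from N1 to the carbon it has left and to the nitrogen it has joined. The computed path shows that at 99% of the stretch of the path in which the bonds change the electronic energy at B3LYP-D3(BJ)/def2-SVP in the gas phase is 75.9 kcal/mol above the minimum at the reactant end of the path, with N1-N3 at 1.41 Å (bond order 1.01), N1-C5 at 2.27 Å (0.13).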